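`Fc1ccccc1[C@H:3]1[CH2:8][C@H:1]2[CH:6]=[CH:2][C@@H:5]1[CH:4]=[CH:10]2`

An ortho-fluorophenyl group sits on C3, and its neighbour C8 is a methylene carbon with no substituent; these two carbons make up the saturated bridge of the reactant. The reaction as drawn is `Fc1ccccc1[C@H:3]1[CH2:8][C@H:1]2[CH:6]=[CH:2][C@@H:5]1[CH:4]=[CH:10]2>>Fc1ccccc1[CH:3]=[CH2:8].[cH:1]1[cH:6][cH:2][cH:5][cH:4][cH:10]1`. The step drawn here, read from left to right, is a retro-Diels-Alder loss of an alkene from a bicyclooctadiene to an arene.

The reactant has two bridgehead carbons, C1 and C5, each bearing one hydrogen. Three two-carbon bridges link them: C8 and C3, C6 and C2, and C10 and C4. C1 is bonded to C8, C6 and C10, while C5 is bonded to C3, C2 and C4. C3 carries one hydrogen besides the aryl group, and C8 carries two hydrogens. The bridge of C6 and C2 and the bridge of C10 and C4 are each drawn with a double bond, and each of these four carbons bears one hydrogen. In the aryl group, the fluorine stands on the ring carbon next to the one attached to C3. The drawing fixes the configuration at C3, C1 and C5.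

Two bonds break: C1-C8 and C5-C3, the two single bonds that tie the saturated bridge to the bridgeheads. C3-C8 rises to a double bond. C1-C6, C1-C10, C2-C5 and C5-C4, all drawn single in the reactant, gain double-bond character. C6-C2 and C4-C10, drawn double in the reactant, become ring bonds of benzene, where all six ring bonds are alike. The new six-membered ring holds C1, C6, C2, C5, C4 and C10, each with one hydrogen. The new alkene has the aryl group and one hydrogen on C3, and C8 is its methylene end.

B3LYP-D3(BJ)/def2-SVP, gas phase, for energies, geometries and harmonic frequencies alike; in this class one molecule passes through the saddle point, and both barriers count from the reactant at its lowest located minimum. Added here is the change in zero-point energy, the energy that a molecule's vibrations keep even at absolute zero. The barrier goes from 23.2 kcal/mol in electronic energy to 20.7 kcal/mol with zero-point energy: by -2.5 kcal/mol. Over 113 counted reactions of the class: a median of -2.7 kcal/mol, -3.0 kcal/mol to -2.5 kcal/mol for four in five. Among these reactions a correction of -2.7 kcal/mol brought the electronic barrier to the one with zero-point energy, within a margin of 0.3 kcal/mol, in at least four cases in five. Here: 23.2 kcal/mol less 2.7 kcal/mol leaves 20.5 kcal/mol, against 20.7 kcal/mol computed: 0.2 kcal/mol apart, inside the margin. B3LYP-D3(BJ)/def2-SVP puts this step's electronic barrier too low: on the same geometries ωB97M-V/def2-TZVP gives 31.5 kcal/mol.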